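How high is the barrier of this step, and how far does the number differ from one level of theory to another?

In `CC(C)C/[N:6]=[CH:5]/[C:3](C)=[C:2](C)[CH3:4]>>CC(C)C[NH:6]/[CH:5]=[C:3](/C)[C:2](C)=[CH2:4]`, the bond H4-N6 has to form and the bond H4-C4 has to break. Read the labels with me. H4 starts on C4, the carbon of a methyl group attached to C2. C2 and C3 share a double bond, C3 carries C5, and C5 is doubly bonded to N6. In the product the former H4 stands on N6, and the double bonds have moved along the chain: C4-C2 rises to a double bond, C2-C3 drops to a single bond, C3-C5 rises to a double bond, and C5-N6 drops to a single bond. The step drawn here, read from left to right, is a [1,5] sigmatropic shift of hydrogen from a methyl group, cis to the imine carbon and facing the lone pair of nitrogen, to the nitrogen of a 1-azadiene, giving a dienamine.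

Now we need a convention for the energies. Here the level is B3LYP-D3(BJ)/def2-SVP in the gas phase, energies are told in electronic energy and a barrier is measured from the reactant at its lowest located minimum, save where something else is named. The saddle point and the minima on both sides were optimised at B3LYP-D3(BJ)/def2-SVP, and each other level in this answer is a single point on those structures. Three questions stand open. What does going to each other level do to the barrier? What height does the barrier have at each level? And what energy lies between the two ends of the step at each level?

Take the shifts one at a time, starting with the levels that keep the functional of the geometry's own level. Going from B3LYP-D3(BJ)/def2-SVP to B3LYP/6-31G(d)//B3LYP-D3(BJ)/def2-SVP, in electronic energy in the gas phase, raises the barrier, counted from the reactant at its lowest located minimum, by 4.8 kcal/mol (this shift includes the effect of dropping the dispersion correction). The dispersion term has its own entry, and you can take it next: at B3LYP-D3(BJ)/def2-SVP, in electronic energy, the D3(BJ) dispersion term lowers the barrier, counted from the reactant at its lowest located minimum, by 1.4 kcal/mol. Now keep the basis set and change the functional. Going from B3LYP-D3(BJ)/def2-SVP to PBE0-D3(BJ)/def2-SVP//B3LYP-D3(BJ)/def2-SVP, in electronic energy in the gas phase, lowers the barrier, counted from the reactant at its lowest located minimum, by 1.6 kcal/mol. The remaining two levels share a basis set of their own. Going from B3LYP-D3(BJ)/def2-SVP to M06-2X/def2-TZVP//B3LYP-D3(BJ)/def2-SVP, in electronic energy in the gas phase, raises the barrier, counted from the reactant at its lowest located minimum, by 4.0 kcal/mol. Then comes the other one: going from B3LYP-D3(BJ)/def2-SVP to ωB97X-D/def2-TZVP//B3LYP-D3(BJ)/def2-SVP, in electronic energy in the gas phase, raises the barrier, counted from the reactant at its lowest located minimum, by 3.3 kcal/mol.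

With the shifts in hand, turn to the barriers themselves, in the same order. The calculation starts from a barrier of 27.0 kcal/mol above the reactant at its lowest located minimum, in electronic energy at B3LYP-D3(BJ)/def2-SVP in the gas phase. Beside it stands a barrier of 31.8 kcal/mol above the reactant at its lowest located minimum, in electronic energy at B3LYP/6-31G(d)//B3LYP-D3(BJ)/def2-SVP in the gas phase. The next entry is a barrier of 28.4 kcal/mol above the reactant at its lowest located minimum, in electronic energy at B3LYP/def2-SVP//B3LYP-D3(BJ)/def2-SVP in the gas phase. After the change of functional we have a barrier of 25.4 kcal/mol above the reactant at its lowest located minimum, in electronic energy at PBE0-D3(BJ)/def2-SVP//B3LYP-D3(BJ)/def2-SVP in the gas phase. The pair that share a basis set come out as a barrier of 31.0 kcal/mol above the reactant at its lowest located minimum, in electronic energy at M06-2X/def2-TZVP//B3LYP-D3(BJ)/def2-SVP in the gas phase, and a barrier of 30.3 kcal/mol above the reactant at its lowest located minimum, in electronic energy at ωB97X-D/def2-TZVP//B3LYP-D3(BJ)/def2-SVP in the gas phase.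

That leaves the two ends of the step, again in the same order. The calculation has a reaction energy of 4.2 kcal/mol between the reactant and the product, each at its lowest located minimum, in electronic energy at B3LYP-D3(BJ)/def2-SVP in the gas phase. Beside it stands a reaction energy of 8.8 kcal/mol between the reactant and the product, each at its lowest located minimum, in electronic energy at B3LYP/6-31G(d)//B3LYP-D3(BJ)/def2-SVP in the gas phase. The next entry is a reaction energy of 5.5 kcal/mol between the reactant and the product, each at its lowest located minimum, in electronic energy at B3LYP/def2-SVP//B3LYP-D3(BJ)/def2-SVP in the gas phase. After the change of functional we have a reaction energy of 3.9 kcal/mol between the reactant and the product, each at its lowest located minimum, in electronic energy at PBE0-D3(BJ)/def2-SVP//B3LYP-D3(BJ)/def2-SVP in the gas phase. The pair that share a basis set come out as a reaction energy of 3.5 kcal/mol between the reactant and the product, each at its lowest located minimum, in electronic energy at M06-2X/def2-TZVP//B3LYP-D3(BJ)/def2-SVP in the gas phase, and a reaction energy of 4.0 kcal/mol between the reactant and the product, each at its lowest located minimum, in electronic energy at ωB97X-D/def2-TZVP//B3LYP-D3(BJ)/def2-SVP in the gas phase.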